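In `Fc1ccc([N:1]=[N+:2]=[N-:7])cc1.FC(F)(F)OC[C:9]#[CH:3]>>Fc1ccc(-[n:1]2[n:2][n:7][c:9](COC(F)(F)F)[cH:3]2)cc1`, the bonds that have to be made are N1-C3 and N7-C9. As drawn, no bond has to be broken outright. C3-C9, the triple bond of the alkyne, drops to a double bond. As drawn, from left to right, this step is a 1,3-dipolar cycloaddition of an azide to an alkyne.

N1 is the azide nitrogen that bears the fluorophenyl group. N2 stands next to it with a formal positive charge, and N7 is the terminal nitrogen with a formal negative charge. C3 is the alkyne carbon that carries the hydrogen. C9 is its neighbour and bears a methylene group, which in turn holds the trifluoromethoxy group. N1 is joined to C3 and N7 to C9, so a five-membered ring closes, made up of N1, N2, N7, C9 and C3. In the product the fluorophenyl group stands on N1, the side chain on C9 and the hydrogen on C3.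

The saddle point and the minima on both sides were optimised at B3LYP-D3(BJ)/def2-SVP. Then M06-2X/6-311+G(d,p) and ωB97X-D/def2-TZVP enter, in that order, as single points on those geometries. How high is the saddle point at each level, what energy separates the two sides of the reaction, and how far do these numbers differ from level to level?

In what follows, here the level is B3LYP-D3(BJ)/def2-SVP in the gas phase, energies are told in electronic energy and a barrier is measured from the separated molecules, save where something else is named. The saddle point as optimised carries a barrier of 12.1 kcal/mol at B3LYP-D3(BJ)/def2-SVP in the gas phase, in electronic energy, above the separated molecules. The first single point gives a barrier of 17.7 kcal/mol at M06-2X/6-311+G(d,p)//B3LYP-D3(BJ)/def2-SVP in the gas phase, in electronic energy, above the separated molecules. The second single point gives a barrier of 19.7 kcal/mol at ωB97X-D/def2-TZVP//B3LYP-D3(BJ)/def2-SVP in the gas phase, in electronic energy, above the separated molecules.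

Now the two ends of the step. The optimised structures come with a -73.9 kcal/mol reaction energy at B3LYP-D3(BJ)/def2-SVP in the gas phase, in electronic energy, between the separate, relaxed molecules of the two sides. The first single point gives a -73.6 kcal/mol reaction energy at M06-2X/6-311+G(d,p)//B3LYP-D3(BJ)/def2-SVP in the gas phase, in electronic energy, between the separate, relaxed molecules of the two sides. The second gives a -73.3 kcal/mol reaction energy at ωB97X-D/def2-TZVP//B3LYP-D3(BJ)/def2-SVP in the gas phase, in electronic energy, between the separate, relaxed molecules of the two sides.

What separates each barrier from the one at the level of the geometry? For the first single point, in electronic energy in the gas phase, the change from B3LYP-D3(BJ)/def2-SVP to M06-2X/6-311+G(d,p)//B3LYP-D3(BJ)/def2-SVP raises the barrier, counted from the separated molecules, by 5.6 kcal/mol. For the second, in electronic energy in the gas phase, the change from B3LYP-D3(BJ)/def2-SVP to ωB97X-D/def2-TZVP//B3LYP-D3(BJ)/def2-SVP raises the barrier, counted from the separated molecules, by 7.6 kcal/mol.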